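I begin with the groups in `CO[C:7]([CH:5]=[CH2:2])=[CH2:8].C/[CH:3]=[CH:6]/C=O>>CO[C:7]1=[CH:5][CH2:2][C@@H:3](C)[C@H:6](C=O)[CH2:8]1`. C7 carries a methoxy group and sits between C5 and C8. C3 carries a methyl group. C6 carries the formyl group, and C3 and C6 share a double bond. Now the changes. C2-C3 forms. C8-C6 forms. C5-C7 rises to a double bond. C2-C5, C7-C8 and C3-C6 each drop to a single bond. The product holds a ring of six atoms. I commit to that reading of the bonds. As drawn, from left to right, this step is a Diels-Alder reaction.

How high should the barrier be? The forecaster reasoned that the methoxy group on C7 and the aldehyde on C6 should suit each other. It reasoned that the methyl group on C3 would hold the barrier above that of the case without it. The forecaster assumed that a dispersion-corrected functional would pull the barrier down. The forecaster concluded that these effects would fix one value for the barrier. And the far end of the path? The forecaster reasoned that two single bonds in place of two pi bonds would make the step exothermic. It guessed a value for the reaction energy from that exchange.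

Now I need numbers. Unless something else is named, an energy here is an electronic energy at ωB97M-V/def2-TZVP on geometries from B3LYP-D3(BJ)/def2-SVP in the gas phase and a barrier is counted from the separated molecules. I take the bare value as my anchor: the calculation gives a 21.7 kcal/mol barrier above the separated molecules, in electronic energy at ωB97M-V/def2-TZVP//B3LYP-D3(BJ)/def2-SVP in the gas phase. The blind forecast of 15.0 kcal/mol for the barrier in electronic energy above the separated molecules at ωB97M-V/def2-TZVP//B3LYP-D3(BJ)/def2-SVP in the gas phase lies 6.7 kcal/mol under the calculated value.

One number cannot stand for every kind of energy, so I go through them in turn. Next on my list comes a 23.5 kcal/mol barrier above the separated molecules, in electronic energy with zero-point energy at ωB97M-V/def2-TZVP//B3LYP-D3(BJ)/def2-SVP in the gas phase. I write down a 22.6 kcal/mol barrier above the separated molecules, in enthalpy at ωB97M-V/def2-TZVP//B3LYP-D3(BJ)/def2-SVP in the gas phase. The free energy of activation is the gap in free energy between the saddle point and the starting state, with thermal terms included at a chosen temperature and standard state. For that quantity I note a 36.8 kcal/mol barrier above the separated molecules, in free energy (harmonic, 1 atm) at ωB97M-V/def2-TZVP//B3LYP-D3(BJ)/def2-SVP in the gas phase. The treatment of the low modes brings a 37.3 kcal/mol barrier above the separated molecules, in free energy (low modes after Grimme, 1 atm) at ωB97M-V/def2-TZVP//B3LYP-D3(BJ)/def2-SVP in the gas phase. A change of standard state yields a 34.9 kcal/mol barrier above the separated molecules, in free energy (harmonic, 1 M) at ωB97M-V/def2-TZVP//B3LYP-D3(BJ)/def2-SVP in the gas phase. Both treatments at once yield a 35.4 kcal/mol barrier above the separated molecules, in free energy (low modes after Grimme, 1 M) at ωB97M-V/def2-TZVP//B3LYP-D3(BJ)/def2-SVP in the gas phase.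

Where does the count start? So far it has started from the separated molecules. The two partners also form a complex, and that gives me a second zero. From there the calculation finds a 23.9 kcal/mol barrier above the complex of the two partners, in electronic energy at ωB97M-V/def2-TZVP//B3LYP-D3(BJ)/def2-SVP in the gas phase. On the same footing I record a 27.8 kcal/mol barrier above the complex of the two partners, in free energy (harmonic, 1 M) at ωB97M-V/def2-TZVP//B3LYP-D3(BJ)/def2-SVP in the gas phase.

Where does the step lead? The step has a reaction energy that comes to -31.3 kcal/mol between the minima at the two ends of the path, in electronic energy at ωB97M-V/def2-TZVP//B3LYP-D3(BJ)/def2-SVP in the gas phase. It also has a reaction energy that comes to -42.4 kcal/mol between the separate, relaxed molecules of the two sides, in electronic energy at ωB97M-V/def2-TZVP//B3LYP-D3(BJ)/def2-SVP in the gas phase. The blind forecast of -40.0 kcal/mol for the reaction energy in electronic energy between the separate, relaxed molecules of the two sides at ωB97M-V/def2-TZVP//B3LYP-D3(BJ)/def2-SVP in the gas phase lies 2.4 kcal/mol over the calculated value.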